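`C[C:6]#[N+:8][C-:3](c1ccc(Br)cc1)[CH:1]=[C:7](C)[CH3:2]>>C/[CH:6]=[N:8]/[C:3](c1ccc(Br)cc1)=[CH:1]\[C:7](C)=[CH2:2]`

`C[C:6]#[N+:8][C-:3](c1c(F)c(F)c(F)c(F)c1F)[CH:1]=[C:7](C)[CH3:2]>>C/[CH:6]=[N:8]/[C:3](c1c(F)c(F)c(F)c(F)c1F)=[CH:1]\[C:7](C)=[CH2:2]`

One class holds both reactions shown: taken from left to right as drawn, either one is a [1,6] shift of hydrogen from a methyl group, cis to the dipole on the far carbon of the vinyl group, to the nitrile carbon of a C-vinyl nitrile ylide, giving a 2-azatriene.

One group is all that differs between the two structures: the aryl group on C3 is 4-bromophenyl in the 4-bromophenyl member and pentafluorophenyl in the pentafluorophenyl member. On the left-hand side of each reaction stands the ylide. C6 is joined to N8 by a triple bond; N8 bears a positive charge, and C3, next to it, a negative one. C3 also holds C1, which is double-bonded to C7, and C7 carries two methyl groups, one of them C2, with H2 among its hydrogens. On the right-hand side stands a neutral open chain. C6 holds the former H2 and is joined to N8 by a double bond, and neither N8 nor C3 bears a charge. The bond changes are the same for both members. H2-C6 forms. H2-C2 breaks. C2-C7 rises to a double bond, and C2 is a methylene end on the right-hand side. C1-C3 rises to a double bond. C7-C1 drops to a single bond. In both members and on both sides, the changed group stands directly on C3, one of the atoms whose bonds change. It is bonded to neither of the carbons that hold H2: N8 stands between C3 and C6, and C1 and C7 stand between C3 and C2.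

The structures of reactants and products were optimised once, in the gas phase, and both media use them; a difference of 1.0 kcal/mol or less is too close to call; above that, the lower reaction energy is the more negative or less positive one; the four reaction energies are electronic energies, computed at B3LYP-D3(BJ)/def2-SVP; both reaction energies are defined alike: the difference between the reactant and the product, each at its lowest located minimum, with the left-hand side subtracted.

Taken in the gas phase, the reaction energy is -18.5 kcal/mol in the 4-bromophenyl member's case and -18.5 kcal/mol in the pentafluorophenyl member's, one and the same value to the tenth: no lower member is named.

In a conductor-like polarizable continuum model of acetonitrile the 4-bromophenyl member shows a reaction energy of -18.3 kcal/mol, the pentafluorophenyl member one of -19.5 kcal/mol; the difference comes to 1.2 kcal/mol, and the lower value belongs to the pentafluorophenyl member.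

Subtracting the 4-bromophenyl member's reaction energy from the pentafluorophenyl member's gives the energy of a formal exchange: the pentafluorophenyl member's reaction forwards, the 4-bromophenyl member's backwards.

The shifts from the gas phase to the conductor-like model of acetonitrile are +0.2 kcal/mol (the 4-bromophenyl member) and -1.0 kcal/mol (the pentafluorophenyl member); the difference between the two changes by 1.2 kcal/mol, from 0.0 kcal/mol to -1.2 kcal/mol.

Within the class (123 counted pairs from 113 reactions), a reaction energy shifts by 0.3 kcal/mol in the median, a difference by 0.3 kcal/mol (sizes only); eight in ten differences change by 0.7 kcal/mol at most; a lower member can be named in the gas phase in 88 pairs: in the conductor-like model of acetonitrile the same member is lower in 78, the other in none, and the call is too close in 10; this pair is one of the pairs counted for the class.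

In the case of one more pair from this class, the difference in the gas phase is kept as the estimate in the conductor-like model of acetonitrile, with 0.7 kcal/mol either way covering eight cases out of ten; of the 88 ranked pairs the ranking survives in 78; single reaction energies are shifted no more than differences in this class: 0.3 kcal/mol against 0.3 kcal/mol in the median; the accuracy of the continuum model is not what these counts test.

The rule, applied to this pair, misses by 1.2 kcal/mol, outside the 0.7 kcal/mol allowed; the call is too close in the gas phase; in the conductor-like model of acetonitrile the lower reaction energy belongs to the pentafluorophenyl member.

How often such an estimate holds was counted on some computed cases of the class; for further cases it may hold less often.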